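Start with the drawing, chlorine case first: `Clc1cccc([N:1]=[N+:5]=[N-:9])c1.O=C1OC(=O)[CH:8]=[CH:2]1>>O=C1OC(=O)[C@@H:8]2[N:9]=[N:5][N:1](c3cccc(Cl)c3)[C@H:2]12`. Methyl case: `Cc1ccc([N:1]=[N+:5]=[N-:9])cc1.O=C1OC(=O)[CH:8]=[CH:2]1>>Cc1ccc([N:1]2[N:5]=[N:9][C@H:8]3C(=O)OC(=O)[C@@H:2]23)cc1`. The partner is the same in both, `O=C1[CH:2]=[CH:8]C(=O)O1`, a five-membered ring with two carbonyl groups and the C2-C8 double bond between them. C2 and C8 each carry one hydrogen and each sits next to a carbonyl carbon, so the two ends of that double bond look alike as drawn. The azide chain runs N1, N5, N9. The aryl group sits directly on N1, and N9 at the other end carries no group at all. Two bonds form: N1-C2 and N9-C8. C2-C8 drops to a single bond, N1-N5 drops to a single bond, and N1, N5, N9, C8 and C2 close a new five-membered ring, which shares C2 and C8 with the old one. The aryl group stays on N1 in the product, `O=C1OC(=O)[C@@H]2N=NN(c3cccc(Cl)c3)[C@H]12`.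

The one change: 3-chlorophenyl in one member, 4-methylphenyl in the other, both on N1. The varied group stands on an atom that gains a bond, while the chlorine and the methyl themselves sit out on the aryl ring, away from the reacting atoms.

Open questions. What does swapping the group do to the barrier? Does N1-C2, at the substituted nitrogen, come along differently from N9-C8? Where does each step end?

What follows is electronic energy at ωB97M-V/def2-TZVP on geometries from B3LYP-D3(BJ)/def2-SVP in the gas phase, with each barrier counted from the separated molecules, wherever nothing else is named. On the barrier itself, going from the 4-methylphenyl member to the 3-chlorophenyl member raises the barrier in electronic energy above the separated molecules at ωB97M-V/def2-TZVP//B3LYP-D3(BJ)/def2-SVP in the gas phase by 1.1 kcal/mol, from 15.6 kcal/mol to 16.7 kcal/mol.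

Now the saddle points. By bond order is meant the Wiberg bond order in the IAO basis, at B3LYP-D3(BJ)/def2-SVP. The group stands on N1. The bond to look at now is N1-C2, with N9-C8 beside it at the bare end. How far has each come? N9-C8 and N1-C2 are about equally far along at the transition state of the 3-chlorophenyl member. Turning to the other member, at the transition state of the 4-methylphenyl member, N9-C8 and N1-C2 are about equally far along. And where on the path does the saddle point stand? Here the transition state is central in both members. Setting the two members side by side, the two members are about the same in the mean share of their change in bond order that the two forming bonds have made, the share of its change in bond order that N1-C2 has made, the share of its change in bond order that N9-C8 has made and the synchronicity, all at the transition state.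

Next, where the step ends. The reaction energy in electronic energy between the separate, relaxed molecules of the two sides at ωB97M-V/def2-TZVP//B3LYP-D3(BJ)/def2-SVP in the gas phase for the 4-methylphenyl member, -24.4 kcal/mol, and that for the 3-chlorophenyl member, -24.1 kcal/mol, are about the same.

To close, the calculation has a barrier of 10.8 kcal/mol in electronic energy above the separated molecules at B3LYP-D3(BJ)/def2-SVP in the gas phase for the 3-chlorophenyl member, alongside a barrier of 9.8 kcal/mol in electronic energy above the separated molecules at B3LYP-D3(BJ)/def2-SVP in the gas phase for the 4-methylphenyl member.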